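`O/[CH:2]=[CH:9]\[CH3:4].N[C:6]1=[CH:5]C1`

The enol carries a hydroxyl group on C2 and a methyl group, C4, on C9, with C2 and C9 joined by its double bond. The cyclopropene carries an amino group on C6 and one hydrogen on C5, and its double bond joins those two carbons: `O/[CH:2]=[CH:9]\[CH3:4].N[C:6]1=[CH:5]C1>>N[CH:6]1C[CH:5]1[CH:2](O)[CH:9]=[CH2:4]`. The steps classed with this one are steps that start from two molecules, taken from a public data set and computed anew; they share one pattern of bonds with it: a carbon-carbon bond forms, a carbon-hydrogen bond forms, a carbon-hydrogen bond breaks, a carbon-carbon single bond becomes a double bond and two carbon-carbon double bonds become single bonds. The sorting looks at the changing bonds and at which of them share an atom, at nothing beyond in the molecules; the members hold up to 10 non-hydrogen atoms. Three carbons of the enol take part: C2, C9 and C4. Both carbons of the ring double bond take part as well. H4 starts on the methyl carbon C4 and ends on C6, the ring carbon bearing the amino group: C4-H4 breaks and C6-H4 forms. C5 takes up the other new bond, C5-C2, to the carbon bearing the hydroxyl group. C2-C9 drops to a single bond, C4-C9 rises to a double bond, and C6-C5 drops to a single bond. The reacting atoms C6, H4, C4, C9, C2 and C5 form a ring of six atoms at the saddle point. The product is a cyclopropane with H4 beside the amino group on C6, and on C5 a chain in which C2 holds the hydroxyl group and C9 and C4 form a terminal double bond. On geometries from B3LYP-D3(BJ)/def2-SVP throughout: electronic energies in the gas phase, with barriers from the separated molecules. The barrier of this step: 33.4 kcal/mol at B3LYP/def2-SVP; 26.0 kcal/mol at B3LYP-D3(BJ)/def2-SVP; the move, -7.4 kcal/mol. Among the 41 steps of its class computed alike the median move is -7.9 kcal/mol; between -9.9 kcal/mol and -6.2 kcal/mol lie eight of ten: this step lies inside that span. For a next step of this class computed alike: add the class's median to the barrier at B3LYP/def2-SVP and allow for 2.0 kcal/mol: in eight of ten or more of these steps the sum lay that near the barrier at B3LYP-D3(BJ)/def2-SVP. Left as it stands, this step's 33.4 kcal/mol at B3LYP/def2-SVP lies 7.4 kcal/mol from its barrier at B3LYP-D3(BJ)/def2-SVP; adding the median gives 25.5 kcal/mol and leaves 0.5 kcal/mol: within the allowance. The 41 steps counted include this step.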